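Let me read the drawing before anything else. Here is the first reaction: `F[C:1]([CH:5]=[CH2:3])=[CH2:8].c1cncc(C[CH:6]=[O:2])c1>>F[C:1]1=[CH:5][CH2:3][O:2][C@H:6](Cc2cccnc2)[CH2:8]1`. The diene is `[CH2:3]=[CH:5][C:1](=[CH2:8])F`. Fluorine sits on C1, an inner carbon of that diene. Its two ends, C8 and C3, are plain methylene ends. The partner is `[O:2]=[CH:6]Cc1cccnc1`. Its carbonyl is C6 and O2. C6 bears one hydrogen and a methylene, and that methylene carries the 3-pyridyl ring. So the ring touches no reacting atom.

I commit to the bonds now. C8-C6 forms. C3-O2 forms. That closes a ring of six atoms. C1-C5 rises to a double bond. C8-C1 drops to a single bond. C5-C3 drops to a single bond. C6-O2 drops to a single bond.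

Now the one change. The second aldehyde is `[O:2]=[CH:6]Cc1c(F)c(F)c(F)c(F)c1F`. The pentafluorophenyl ring replaces the 3-pyridyl ring on that same methylene. The diene stays as it was. The change sits one atom away from C6, on no atom that gains or loses a bond.

What would one expect from the structures? The forecaster reasoned that the barrier depends mostly on how low the carbonyl acceptor orbital sits. It argued that a more withdrawing group on the aldehyde should lower that barrier. The pentafluorophenyl ring should drain density from the carbonyl through the methylene. That drain would make C6 a better electrophile toward C8. The 3-pyridyl ring should withdraw mildly by comparison. The forecaster expected the pentafluorophenyl member to have the lower barrier, and it guessed a definite size for the gap.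

What follows is electronic energy at ωB97M-V/def2-TZVP on geometries from B3LYP-D3(BJ)/def2-SVP in the gas phase, with each barrier counted from the separated molecules, wherever nothing else is named. Each member's transition state is the exo one; the endo paths are not compared here. The blind forecast that the pentafluorophenyl member would have the lower barrier does not hold: the barrier in electronic energy above the separated molecules at ωB97M-V/def2-TZVP//B3LYP-D3(BJ)/def2-SVP in the gas phase for the pentafluorophenyl member, 24.7 kcal/mol, is higher than that for the 3-pyridyl member, 22.9 kcal/mol. As for the size of the gap, the blind forecast of 1.5 kcal/mol for the gap by which the pentafluorophenyl member would lie below the other, both barriers taken in electronic energy above the separated molecules at ωB97M-V/def2-TZVP//B3LYP-D3(BJ)/def2-SVP in the gas phase, came out 3.3 kcal/mol too large. Setting the two members side by side, the barrier in electronic energy above the separated molecules at ωB97M-V/def2-TZVP//B3LYP-D3(BJ)/def2-SVP in the gas phase of the pentafluorophenyl member lies 1.8 kcal/mol above that of the 3-pyridyl member.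

I go to each saddle point next. The swapped ring hangs off the methylene beside C6. The bond to ask about now is C8-C6. C8-C6 at the transition state of the pentafluorophenyl member, 2.07 Å, is longer than that bond at the transition state of the 3-pyridyl member, 2.02 Å. Then I look at the bond on the oxygen. C3-O2 at the transition state of the 3-pyridyl member, 2.08 Å, is longer than that bond at the transition state of the pentafluorophenyl member, 2.04 Å.

By bond order is meant the Wiberg bond order in the IAO basis, at B3LYP-D3(BJ)/def2-SVP. How far has each bond come? At the transition state of the 3-pyridyl member, C3-O2 is less advanced than C8-C6. Across the pair, the two members are about the same in the share of its change in bond order that C8-C6 has made and the share of its change in bond order that C3-O2 has made, all at the transition state. And the place of the saddle point along the path? The transition state is central in both members.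

Where does the step end? The reaction energy in electronic energy between the separate, relaxed molecules of the two sides at ωB97M-V/def2-TZVP//B3LYP-D3(BJ)/def2-SVP in the gas phase for the 3-pyridyl member, -28.9 kcal/mol, and that for the pentafluorophenyl member, -28.9 kcal/mol, are about the same.

One more check remains, at the level of the geometries. There, the barrier in electronic energy above the separated molecules at B3LYP-D3(BJ)/def2-SVP in the gas phase for the pentafluorophenyl member, 19.2 kcal/mol, is higher than that for the 3-pyridyl member, 17.4 kcal/mol.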